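`CC(C)/[N:8]=[C:7](\C)[N:9]=[N+:5]=[N-:6]`

N8-N6 is the one bond that has to be made: it joins the imine nitrogen N8 to the terminal nitrogen N6 of the azido group and closes a ring, and as drawn no bond has to be broken. The connections N8-C7, C7-N9 and N5-N6 stay in place in the same step and all become sides of that ring. The whole change, with labels on the reacting atoms, is `CC(C)/[N:8]=[C:7](\C)[N:9]=[N+:5]=[N-:6]>>CC(C)[n:8]1[c:7](C)[n:9][n:5][n:6]1`. The reactant is the single open-chain molecule `C/C(N=[N+]=[N-])=N\C(C)C`, so the reaction is an isomerisation with no partner, and no atom enters or leaves. Labelled, it reads `CC(C)/[N:8]=[C:7](\C)[N:9]=[N+:5]=[N-:6]`. C7 is the central carbon of the reactant: it carries a methyl group, a double bond to N8 and a single bond to N9. N8 carries an isopropyl group, attached through the secondary carbon of that group. N9 is the inner nitrogen of the azido group, N5 is its middle nitrogen with a formal positive charge, and N6 is its end with a formal negative charge. Read along the chain, the five atoms N8, C7, N9, N5 and N6 lie in a row, and the two ends of that row are the atoms that meet. The product is `Cc1nnnn1C(C)C`, with a five-membered ring of four nitrogen atoms and one carbon atom, drawn with no formal charges. Its labelled form is `CC(C)[n:8]1[c:7](C)[n:9][n:5][n:6]1`. The isopropyl group stays on N8, now a ring nitrogen, and the methyl group stays on C7, the ring carbon, which lies between N8 and N9. The two groups thus sit on neighbouring ring atoms, and the other three ring atoms, N9, N5 and N6, carry no substituent.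

This reaction's class has a card, which rests on 31 reactions of our own computing; each is, as drawn, an azide-tetrazole ring closure, and has a path that joins its two ends; all of them start from an acetimidoyl azide. A barrier counts from the minimum at the reactant end of the path; all energies are electronic, at ωB97M-V/def2-TZVP//B3LYP-D3(BJ)/def2-SVP in the gas phase. From 13.7 kcal/mol to 15.7 kcal/mol run the middle eight tenths of the card's barriers; the median of all is 15.1 kcal/mol. Tried on its own members, each left out in turn, the median of the others misses the calculated barrier by 0.8 kcal/mol on the mean; 97% of these estimates lie within two kcal/mol. Left out in its turn, this reaction is given 15.1 kcal/mol. The calculation gives a barrier of 13.7 kcal/mol. That lies at the lower edge of the span of the card's middle eight tenths. The estimate came out 1.4 kcal/mol too high, a miss larger than the card's mean error of 0.8 kcal/mol. At the saddle point, for N8-N6 the card's middle eight tenths run from 2.13 Å to 2.19 Å, the card's estimate is 2.16 Å, the calculated length 2.19 Å. The saddle point is early, judged by how far the bond changes have come.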